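`C1COC([CH2:5][OH:8])O1.COC[CH:9]=[O:4]`

Read the two starting materials the way you would read any pair on a reaction scheme. The alcohol carries a five-membered ring with two oxygens in it. C5 is a methylene carbon bonded straight to that ring, and it bears the hydroxyl oxygen O8 with its hydrogen H8, plus the hydrogen H5. The aldehyde has C9 double-bonded to O4, and next to C9 stands a methylene group that carries a methoxy group. Written out, the step is `C1COC([CH2:5][OH:8])O1.COC[CH:9]=[O:4]>>C1COC([CH:5]=[O:8])O1.COC[CH2:9][OH:4]`. As drawn, from left to right, this step is an uncatalysed transfer of two hydrogens from an alcohol to a carbonyl group. Two bonds form, H5-C9 and H8-O4, and two break, H5-C5 and O8-H8. C5-O8 rises to a double bond and C9-O4 drops to a single bond, so the alcohol ends up as an aldehyde and the aldehyde as an alcohol.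

From these structures alone, the forecaster reasoned that the two partners were close to mirror images. It expected neither substituent to tilt the energy balance much, and it expected the transition state to stand midway between the two sides. The forecaster expected a single stage with no hidden intermediate because both hydrogens would shift within one cyclic arrangement. The forecaster reasoned that H5-C5 and H5-C9 should change in step in so near-symmetric an exchange. The forecaster argued that the barrier would come from H5 bridging two carbons with no charge stabilisation to help.

Now for the calculation. The setting, unless another is named: electronic energy, B3LYP-D3(BJ)/def2-SVP, the gas phase, with a barrier measured from the complex of the two partners. Charges are IAO charges and bond orders are Wiberg bond orders in the IAO basis. For the two moving hydrogens, H5 and H8, the calculation finds that at 6% of the stretch of the path in which the bonds change, the electronic energy at B3LYP-D3(BJ)/def2-SVP in the gas phase is 11.7 kcal/mol above the complex of the two partners, with H5-C9 at 1.80 Å (bond order 0.07), H8-O4 at 1.59 Å (0.12), H5-C5 at 1.11 Å (0.86), O8-H8 at 0.98 Å (0.75).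

Where does the transition state lie? 43% of the stretch of the path in which the bonds change lies before the transition state. At the transition state, H5-C9, H8-O4, H5-C5 and O8-H8 are about equally far along. As for its place on the path, the blind forecast that the transition state would be central holds: at the transition state the four forming and breaking bonds stand, on average, at 50% of their change in bond order; under 40% counts as early and over 60% as late, so it is central; the per cent of the stretch measures something else, the place on the way. With H5 and H8 in view again, the calculation shows that at 50% of the stretch of the path in which the bonds change, the electronic energy at B3LYP-D3(BJ)/def2-SVP in the gas phase is 26.7 kcal/mol above the complex of the two partners, with H5-C9 at 1.24 Å (bond order 0.61), H8-O4 at 1.05 Å (0.60), H5-C5 at 1.44 Å (0.31), O8-H8 at 1.35 Å (0.27). At 50% of that stretch the path is not yet at its end: the energy there lies 19.6 kcal/mol above the minimum at the product end of the path. The step has a reaction energy that comes to 7.1 kcal/mol in electronic energy between the minima at the two ends of the path at B3LYP-D3(BJ)/def2-SVP in the gas phase.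

And do the bonds change together, or one after the other? Along the path O8-H8 and H5-C5 change together. H5-C5 is half changed at 43% of the stretch of the path in which the bonds change; H5-C9 is half changed at 44% of that stretch. The blind forecast that the two bonds would change together along the path is left without a verdict here.

How many stages does the path have? The forecast that the path would run in one stage holds: the path has a single stage.

How high is the climb? The calculation returns a barrier of 34.5 kcal/mol in electronic energy above the complex of the two partners at ωB97M-V/def2-TZVP//B3LYP-D3(BJ)/def2-SVP in the gas phase. Beside it stands a barrier of 29.1 kcal/mol in electronic energy above the complex of the two partners at B3LYP-D3(BJ)/def2-SVP in the gas phase. The blind forecast of 31.0 kcal/mol for the barrier in electronic energy above the complex of the two partners at B3LYP-D3(BJ)/def2-SVP in the gas phase lies 1.9 kcal/mol over the calculated value and counts as a hit.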